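`N#C[C:2]([CH:4]=[CH2:8])=[CH2:3].C[C:1]([N+](=O)[O-])=[CH2:7]`

On seeing the structures, the forecaster thought of a ring-forming addition in which a four-carbon chain meets a carbon-carbon double bond. The forecaster reasoned that the nitro group on C1 would pull density out of that double bond, and that C7 should then be the electrophilic end. It reasoned that the cyano group on C2 would make the other molecule a poor donor, so the electronic match was expected to be weak. The forecaster argued that joining two molecules into one should cost entropy as well, and it expected the barrier to suffer on both counts. As to the bonds, the forecaster pictured C7 as an open terminal carbon, so C3-C7 should be the shorter contact at the saddle point. The forecaster thought that C1 would take up its new bond reluctantly, since C1 was expected to end with four carbon or nitrogen neighbours. With both contacts still long, the forecaster judged that the transition state should lie on the early side.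

What has to be known before any of this can be tested? To begin with, who is who: partner A is `[CH2:8]=[CH:4][C:2](=[CH2:3])C#N`, which bears C2, C3, C4 and C8, and partner B is `[CH2:7]=[C:1](C)[N+](=O)[O-]`, which bears C1 and C7. As drawn, C8-C1 forms and C3-C7 forms, and the product `C[C@:1]1([N+](=O)[O-])[CH2:8][CH:4]=[C:2](C#N)[CH2:3][CH2:7]1` holds a ring of six atoms. C8-C4, C2-C3 and C1-C7 each drop to a single bond, while C4-C2 rises to a double bond. The reacting atoms form a ring of six at the exo transition state.

How long is each new contact at that point? The optimised structure has C3-C7 measuring 2.07 Å at the transition state. On this distance, the forecast of 2.12 Å for C3-C7 came out 0.05 Å too long, which counts as a hit. The other contact is C8-C1 measuring 2.56 Å. The forecast of 2.52 Å for C8-C1 came out 0.04 Å too short, which counts as a hit.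

Lengths alone say nothing about how much bonding is present. A measure has to be fixed: the bond orders are of Wiberg's kind, in the IAO basis, at B3LYP-D3(BJ)/def2-SVP. By that measure C3-C7 has made 44% of its change in bond order at the transition state, and C8-C1 has made 21% of its change in bond order. Which motion carries the system over the saddle? The structure shows a single imaginary frequency of 435i cm-1, and C3-C7 makes up 70% of the stretching of the two forming bonds in the imaginary mode. For the pair, on average the two forming bonds stand at 32% of their change in bond order at the transition state. Where that places the saddle point along the path: the blind forecast that the transition state would be early holds: this is an early transition state.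

How high is the climb, and counted from where? The convention comes before the number: what follows is free energy (harmonic, 1 M) at ωB97M-V/def2-TZVP on geometries from B3LYP-D3(BJ)/def2-SVP in the gas phase wherever nothing else is named, with each barrier counted from the separated molecules. What does it cost to bend the two molecules into shape? In the calculation, the electronic distortion energy of partner A at B3LYP-D3(BJ)/def2-SVP in the gas phase, 15.9 kcal/mol, is larger than that of partner B, 11.2 kcal/mol. Set against this stands an electronic interaction energy of -17.8 kcal/mol between the two distorted partners at the transition state at B3LYP-D3(BJ)/def2-SVP in the gas phase. The climb itself comes out as a 30.6 kcal/mol barrier in free energy (harmonic, 1 M) above the separated molecules at ωB97M-V/def2-TZVP//B3LYP-D3(BJ)/def2-SVP in the gas phase. For this height, the blind forecast of 31.0 kcal/mol for the barrier in free energy (harmonic, 1 M) above the separated molecules at ωB97M-V/def2-TZVP//B3LYP-D3(BJ)/def2-SVP in the gas phase came out 0.4 kcal/mol too high, which counts as a hit.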